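`COC(=O)O[C@@H]1C[C@H:9]2[CH:3]=[CH:6][C@:2]1(C(=O)OC)[C:4](=O)[O:7]2`

A: C2 carries the methyl ester group and the lactone carbonyl carbon C4, and the unlabelled ring carbon next to C2 carries the methyl carbonate group; the step as drawn is `COC(=O)O[C@@H]1C[C@H:9]2[CH:3]=[CH:6][C@:2]1(C(=O)OC)[C:4](=O)[O:7]2>>COC(=O)O[C@@H]1C[CH:9]=[CH:3][CH:6]=[C:2]1C(=O)OC.O=[C:4]=[O:7]`.

B: How is the lactone attached to the rest of the skeleton?

A: C4 is bonded to C2, O7 is bonded to C9, and C4 and O7 are bonded to each other. Drawn without that bridge, the reactant has a carbon ring of six members, and the lactone bridge of two atoms spans it.

B: Where is the double bond of that carbon ring?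

A: It joins C3 and C6. The path from C6 back round to C9 runs through C2, the carbon with the carbonate group and a methylene group.

B: Which fragment leaves?

A: The bridge leaves as carbon dioxide, `O=[C:4]=[O:7]`. C2-C4 breaks and C9-O7 breaks in the same step, and no new sigma bond appears between any of the labelled atoms. O7-C4 rises to a double bond, and C4 then has its two double bonds to oxygen.

B: What becomes of the carbon ring?

A: It stays intact as `COC(=O)O[C@@H]1C[CH:9]=[CH:3][CH:6]=[C:2]1C(=O)OC`. C2-C6 rises to a double bond, C3-C9 rises to a double bond, and C6-C3 drops to a single bond. The ester group stays on C2, now a carbon of the diene, while the carbonate carbon and the methylene group keep their bonds as drawn.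

B: Read in reverse, then, the ends C2 and C9 of the diene add across a carbon-oxygen double bond of carbon dioxide. What shape does the transition state have?

A: In the transition state the carbonyl group of the methyl ester on C2 is s-cis to the forming C2-C6 double bond.

B: Each number in a solvent rests on single points at the gas-phase geometries, in electronic energy at B3LYP-D3(BJ)/def2-SVP, and is set against the gas phase; the barrier is counted from the minimum at the reactant end of the path; up to 0.5 kcal/mol counts as about the same.

A: The calculation finds a barrier of 28.6 kcal/mol in the gas phase for this step.

B: Acetonitrile lowers the barrier by 1.8 kcal/mol in the conductor-like model and lowers it by 1.6 kcal/mol in SMD.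

A: Toluene lowers the barrier by 0.9 kcal/mol in the conductor-like model and lowers it by 0.7 kcal/mol in SMD.

B: Acetonitrile leaves the barrier 0.9 kcal/mol below where toluene leaves it, both in the conductor-like model.

A: The charges are IAO charges.

B: The labelled atoms are the ring carbons C2, C6, C3 and C9, the lactone carbon C4 and the lactone oxygen O7, where C2-C4 and C9-O7 break, C2-C6 and C3-C9 rise to double bonds, C6-C3 drops to a single bond and O7-C4 rises to a double bond.

A: At the transition state the labelled atoms bear about as much charge, signs aside, as at the reactant end of the path.

B: Of every 100 steps computed alike whose labelled atoms bear about as much charge, signs aside, at the transition state, acetonitrile in the conductor-like model lowers the barrier in 46, leaves it about the same in 36 and raises it in 18: this step is one of the 46 with the lower barrier; in SMD acetonitrile lowers this step's barrier.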